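`N[C@H:1]([OH:2])/[CH:5]=[N:8]\O`

Let me trace this one bond by bond. The ring in which the bonds change has four atoms: C1, O2, C5 and N8. I write the reactant with its labels, `N[C@H:1]([OH:2])/[CH:5]=[N:8]\O`, and the product, `N[C@H:1]1[N:8](O)[C@@H:5]1[OH:2]`. In the reactant, C1 carries an amino group and the hydroxyl oxygen O2. C1 is bonded to C5. C5 is double-bonded to N8, and N8 carries its own hydroxyl group. In the product, C1, C5 and N8 make a three-membered ring. O2 now sits on C5.

I list the changes. C1-O2 breaks. C5-O2 forms. C1-N8 forms. C5-N8 drops to a single bond. So the hydroxyl group moves from one carbon to its neighbour, and the nitrogen closes onto the carbon that the oxygen has left.

What do I want to know? Where along the path does the transition state lie? How high is it? How do the shift of the oxygen and the ring closure stand to each other in time?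

I need conventions before any number. For the energies, unless something else is named, an energy here is an electronic energy at B3LYP-D3(BJ)/def2-SVP in the gas phase, and a barrier is counted from the minimum at the reactant end of the path. For the bonds, bond orders are Wiberg bond orders in the IAO basis.

Now I walk from the reactant end. My eye goes to O2 between its two carbons, and to the gap between C1 and N8. The top of the path is the place to stop. In the calculation, at 36% of the stretch of the path in which the bonds change the electronic energy at B3LYP-D3(BJ)/def2-SVP in the gas phase is 61.0 kcal/mol above the minimum at the reactant end of the path, with C1-N8 at 2.41 Å (bond order 0.13), C5-O2 at 1.66 Å (0.55), C1-O2 at 2.15 Å (0.25). As for the location of the saddle point, the transition state comes at 36% of the stretch of the path in which the bonds change.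

The height is the next item. The path's own level gives a 61.0 kcal/mol barrier in electronic energy above the minimum at the reactant end of the path at B3LYP-D3(BJ)/def2-SVP in the gas phase. A single-point refinement on the same geometry yields a 62.5 kcal/mol barrier in electronic energy above the minimum at the reactant end of the path at ωB97M-V/def2-TZVP//B3LYP-D3(BJ)/def2-SVP in the gas phase.

Now the sequence. I take the oxygen's new bond against the nitrogen's new bond. The computed bond orders say that along the path C5-O2 changes before C1-N8. I take the old bond of the oxygen against the ring closure as well, and along the path C1-O2 changes before C1-N8. What shape does that give the path as a whole? Here the path runs in two stages through a single transition state, with no minimum between them.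

One thing is left to look at: the three-membered ring itself. How close has N8 come to C1 where the changes end, and what does O2 look like on C5 there? I go to the end of the stretch, where at 100% of the stretch of the path in which the bonds change the electronic energy at B3LYP-D3(BJ)/def2-SVP in the gas phase is 31.3 kcal/mol above the minimum at the reactant end of the path, with C1-N8 at 1.68 Å (bond order 0.77), C5-O2 at 1.37 Å (1.03), C1-O2 at 2.51 Å (0.05).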